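I begin at the reactant end of the path, with the two molecules as drawn. Here is the step: `ClC[C:8](CCl)=[O+:1][O-:2].Fc1c(F)c(F)c(C[OH:9])c(F)c1F>>Fc1c(F)c(F)c(C[O:9][C:8](CCl)(CCl)[O:1][OH:2])c(F)c1F`. The step drawn here, read from left to right, is an addition of the O-H bond of a single water or alcohol molecule across a carbonyl oxide, computed in the gas phase.

I take the left molecule. C8 carries two chloromethyl groups and a double bond to O1. O1 carries the positive charge and is joined to O2. O2 carries the negative charge and has no other neighbour. Now the right molecule. O9 is the alcohol oxygen. It holds H9 and a methylene group, and that methylene group is bonded to a benzene ring with five fluorine atoms on it.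

Now the right-hand side of the arrow. C8 has four single bonds: to O9, to O1 and to the two chloromethyl carbons. O1 is still joined to O2, and O2 now holds the former H9. So I can count what has to happen. C8-O9 forms. O2-H9 forms. O9-H9 breaks. C8-O1 drops to a single bond. That makes two new bonds and one broken, and I commit to that count. H9 changes owner, from O9 to O2, and O9 ends up on C8.

I fix my terms before I go on: energies are given in electronic energy at B3LYP-D3(BJ)/def2-SVP in the gas phase and a barrier is counted from the complex of the two partners, unless something else is named. Likewise, by bond order is meant the Wiberg bond order in the IAO basis, by charge the IAO charge.

I take the path from here and look at C8, O9, O2 and H9: once 1% of the stretch of the path in which the bonds change lies behind, the electronic energy at B3LYP-D3(BJ)/def2-SVP in the gas phase has come to 6.6 kcal/mol above the complex of the two partners; C8-O9 measures 2.31 Å (bond order 0.11), O2-H9 measures 1.73 Å (0.13), O9-H9 measures 1.00 Å (0.74).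

Where does the transition state lie? The transition state is reached at 32% of the stretch of the path in which the bonds change. How high does it stand? The calculation gives a barrier of 8.9 kcal/mol in electronic energy above the complex of the two partners at B3LYP-D3(BJ)/def2-SVP in the gas phase. Beside it stands a barrier of 9.4 kcal/mol in electronic energy above the complex of the two partners at ωB97M-V/def2-TZVP//B3LYP-D3(BJ)/def2-SVP in the gas phase.

How far have the three bonds changed at that point? At the transition state the three forming and breaking bonds stand, on average, at 27% of their change in bond order; under 40% counts as early and over 60% as late, so it is early; the per cent of the stretch measures something else, the place on the way. Which of O2-H9 and O9-H9 is further along there? At the transition state, O2-H9 and O9-H9 are about equally far along. Do O2-H9 and O9-H9 change one after the other, or in the same motion? Along the path O2-H9 and O9-H9 change together. Along the path the bonds change in one stage.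

I go on to H9, O2, O9 and C8: once 51% of the stretch of the path in which the bonds change lies behind, the electronic energy at B3LYP-D3(BJ)/def2-SVP in the gas phase has come to 0.5 kcal/mol above the complex of the two partners; C8-O9 measures 1.91 Å (bond order 0.58), O2-H9 measures 1.02 Å (0.66), O9-H9 measures 1.49 Å (0.21).

I note that the point at 51% of that stretch is not the path's end: its energy stands 31.3 kcal/mol above the minimum at the product end of the path. The step comes out with a reaction energy of -30.8 kcal/mol in electronic energy between the minima at the two ends of the path at B3LYP-D3(BJ)/def2-SVP in the gas phase.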